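The bonds at stake are read from the drawn step `Clc1ccccc1[N:2]=[N+:4]=[N-:1].COC(=O)[CH:3]=[CH2:6]>>COC(=O)[C@@H:3]1[N:1]=[N:4][N:2](c2ccccc2Cl)[CH2:6]1`. N2-C6 is a new bond and N1-C3 is a new bond, and these two join the end nitrogens of the azide chain to the two carbons of the alkene. C6-C3 drops to a single bond, and N2-N4 drops to a single bond. N4 stays linked to both N1 and N2, so a ring closes, made up of N1, N4, N2, C6 and C3. The chlorophenyl group stays on N2 and the ester group stays on C3. The step drawn here, read from left to right, is a 1,3-dipolar cycloaddition of an azide to an alkene. The saddle point of the step has its reacting atoms in a ring of five atoms, and it is s-cis: the non-reacting carbonyl group on C3 has its oxygen on the same side of its bond to C3 as the double bond C6-C3.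

How high does this saddle point lie? Counted from which zero, in which kind of energy, and at which level? And how far does the number move when the same structures are taken to other levels? Here the level is ωB97M-V/def2-TZVP//B3LYP-D3(BJ)/def2-SVP in the gas phase, energies are told in electronic energy and a barrier is measured from the separated molecules, save where something else is named. On that convention, the saddle point of this step has a barrier that comes to 14.2 kcal/mol above the separated molecules, in electronic energy at ωB97M-V/def2-TZVP//B3LYP-D3(BJ)/def2-SVP in the gas phase.

That figure belongs to a set of five. Keeping the structures of the saddle point and of the minima on both sides as B3LYP-D3(BJ)/def2-SVP gave them, the barrier in electronic energy above the separated molecules in the gas phase is 9.8 kcal/mol at B3LYP-D3(BJ)/def2-SVP, 13.1 kcal/mol at B3LYP-D3(BJ)/def2-TZVP, 14.4 kcal/mol at ωB97X-D/6-311+G(d,p), 13.7 kcal/mol at ωB97X-D/def2-SVP and 14.2 kcal/mol at ωB97M-V/def2-TZVP. The level that supplied the geometries serves as the reference for three shifts. In the first comparison, set against B3LYP-D3(BJ)/def2-SVP, B3LYP-D3(BJ)/def2-TZVP//B3LYP-D3(BJ)/def2-SVP raises the barrier, counted from the separated molecules, by 3.3 kcal/mol; both barriers are in electronic energy in the gas phase. In the second, set against B3LYP-D3(BJ)/def2-SVP, ωB97X-D/def2-SVP//B3LYP-D3(BJ)/def2-SVP raises the barrier, counted from the separated molecules, by 3.9 kcal/mol; both barriers are in electronic energy in the gas phase. In the third, set against B3LYP-D3(BJ)/def2-SVP, ωB97X-D/6-311+G(d,p)//B3LYP-D3(BJ)/def2-SVP raises the barrier, counted from the separated molecules, by 4.6 kcal/mol; both barriers are in electronic energy in the gas phase.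

Where does the step lead, once the ring has closed? The step has a -21.7 kcal/mol reaction energy between the minima at the two ends of the path, in electronic energy at ωB97M-V/def2-TZVP//B3LYP-D3(BJ)/def2-SVP in the gas phase. The path has a -14.7 kcal/mol reaction energy between the minima at the two ends of the path, in electronic energy at B3LYP-D3(BJ)/def2-SVP in the gas phase.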